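In `C[C:2]1=[C:1](OC(F)(F)F)[CH2:5][N:7]=[N:9][CH2:6]1>>C[C:2]([C:1](OC(F)(F)F)=[CH2:5])=[CH2:6].[N:7]#[N:9]` the bonds that have to be broken are C5-N7 and C6-N9. The step drawn here, read from left to right, is a retro-Diels-Alder loss of dinitrogen from a 3,6-dihydropyridazine to a diene.

The reactant `C[C:2]1=[C:1](OC(F)(F)F)[CH2:5][N:7]=[N:9][CH2:6]1` is a six-membered ring, and its atoms run in the order C1, C5, N7, N9, C6, C2 and back to C1. Two double bonds stand in that ring: one between the carbons C1 and C2, one between the nitrogens N7 and N9. The methylene carbons C5 and C6 link these two units, C5 bonded to C1 and N7, C6 bonded to C2 and N9. The products are the diene `C[C:2]([C:1](OC(F)(F)F)=[CH2:5])=[CH2:6]` and dinitrogen, `[N:7]#[N:9]`.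

Read from one side to the other, the labels give the whole change. C5-N7 breaks, and C6-N9 breaks, which opens the ring at both methylene carbons and frees N7 and N9 as one molecule. N9-N7 rises to a triple bond. C5-C1 rises to a double bond, C2-C6 rises to a double bond, and C1-C2 drops to a single bond. The four carbons C5, C1, C2 and C6 remain one chain in that order, now with its double bonds at the two ends of the chain. No bond joins atoms that are unbonded in the reactant.

The groups at the reacting atoms differ from one side of the ring to the other. C1 bears a trifluoromethoxy group, attached through its oxygen, and C2 bears a methyl group. C5 and C6 each carry two hydrogens and no other substituent, and N7 and N9 carry no substituent at all. The trifluoromethoxy group stands next to C5, on the neighbouring carbon, and the methyl group stands next to C6 in the same way. C5-N7 thus has the oxygen-bearing carbon C1 on its carbon side, and C6-N9 has the methyl-bearing carbon C2 on its carbon side. In the diene the methyl group stays on C2 and the trifluoromethoxy group stays on C1, with C5 and C6 as the two methylene ends.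

How far a bond has come means the share that it has made of its change in Wiberg bond order between the path's two ends; energies are electronic, at B3LYP-D3(BJ)/def2-SVP, in the gas phase, counted from the minimum at the reactant end of the path. The step has a barrier of 10.8 kcal/mol and a reaction energy of -30.7 kcal/mol. At the saddle point C5-N7 measures 1.83 Å (bond order 0.59) and C6-N9 measures 1.83 Å (bond order 0.59). At the saddle point the two breaking bonds have come 39% of their way on the mean; its class, 274 steps computed alike, has a median of 38%, with eight of ten from 35% to 41%: this step lies inside that span. Cut in two at their median reaction energy, -31.5 kcal/mol, these steps stand so: the more downhill half has its saddle points at a median of 38%, the other half at 39%: within a point of each other: in this class the two halves do not part; this step is of the less downhill half. Three classes, computed alike and ordered by their median reaction energies, each with that median and, behind it, the median of how far the bonds have come at its saddle points: this step's own class, 274 steps: -31.5 kcal/mol, 38%; 2,117 steps of the kind a Claisen-type [3,3]-sigmatropic rearrangement of an allyl vinyl or allyl aryl ether, sulfide or amine: -16.3 kcal/mol, 44%; 54 steps of the kind an ester pyrolysis (syn elimination of an acid from a carboxylic or carbonic ester): +9.6 kcal/mol, 53%. A next step of this step's class has 3 points to allow for around the class's median: eight of ten or more of its steps keep within that. This step's reaction energy is better taken from ωB97M-V/def2-TZVP, which on the same geometries gives -35.9 kcal/mol. At ωB97M-V/def2-TZVP the median reaction energy for this step's class would be about -36 kcal/mol in place of -31.5 kcal/mol.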